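The structures as drawn, `[CH:7](C[C@H](NC(=O)C)C(N1CCC[C@H]1c1[nH]c(-c2ccc(-c3ccccc3)cc2)cn1)=O)=[CH2:9].C1CCCCC1[C:6]#[N+:5][O-:3]>>C1CCCC([C:6]2[CH2:9][C@H:7](C[C@@H](C(=O)N3CCC[C@H]3c3ncc([nH]3)-c3ccc(-c4ccccc4)cc3)NC(C)=O)[O:3][N:5]=2)C1`, put a cyclohexyl group on C6 of the cyclohexyl nitrile oxide; C6 is bonded to N5, which is bonded to O3. In the substrate, C9 is a terminal methylene, and C7 carries one hydrogen and a methylene link to the carbon bearing the acetylamino group. That carbon also bears the carbonyl of an amide with a pyrrolidine ring, and the pyrrolidine carries an imidazole with a biphenyl group; these groups stand apart from the reacting atoms. In kind, the step is a cycloaddition of a nitrile oxide to a terminal alkene. C9-C6 forms and C7-O3 forms. C9-C7 falls to a single bond, and C6-N5 is drawn triple in the reactant and double in the product. N5-O3 is drawn single on both sides. The product holds a five-membered ring. In the product, C7 is drawn as a stereocentre. How long are the two new bonds at the saddle point, and what bond orders do they carry there? What has become of the bonds of the reactants? Which partner gives up charge? What is the barrier, and how much energy separates the two sides of the step? The optimised transition state has lengths of 2.15 Å for C9-C6 and 2.32 Å for C7-O3. In the product, the computation yields C9-C6 of length 1.51 Å at the product end and a C7-O3 distance of 1.45 Å at the product end of the path. From here on, GFN2-xTB provided the Wiberg bond orders and the charges. The new bonds at the transition state show a bond order of 0.27 for C9-C6 in the transition state and a bond order of 0.18 for C7-O3. The transition state also has a bond order of 1.69 for C9-C7, a bond order of 2.11 for C6-N5 and a bond order of 1.33 for N5-O3. On the charge between the partners, the substrate has given up electron density at the transition state, and the cyclohexyl nitrile oxide has taken up electron density at the saddle point. The energies remain. Energies and structures were produced by a neural network potential, OrbMol v2. The potential stands in for ωB97M-V with def2-TZVPD. Energies and geometries both carry a correction from a small network trained on related steps at the potential's target DFT level. For the energies, barriers are counted from the complex of both partners, in gas-phase electronic energy. The calculation gives the step a 19.3 kcal/mol barrier. Between its two sides stands a -41.7 kcal/mol reaction energy from one end of the path to the other. A single conformer and arrangement of the partners was followed, and a lower one may exist.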